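In `C1CC1[C:4]([CH:7]=[CH2:2])=[O:6].C1C[CH:3]=[CH:8]1>>C1CC1[C:4]1=[CH:7][CH2:2][C@H:8]2CC[C@H:3]2[O:6]1`, the bonds to be made are C2-C8 and O6-C3. C4-O6 drops to a single bond, C2-C7 drops to a single bond, and C8-C3 drops to a single bond. The step drawn here, read from left to right, is a hetero-Diels-Alder reaction of a heterodiene with an alkene. On the left stands `[CH2:2]=[CH:7][C:4](=[O:6])C1CC1`, cyclopropyl vinyl ketone, whose chain of O6, C4, C7 and C2 is the heterodiene. C4 is the carbonyl carbon and carries the cyclopropyl ring; C7 bears one hydrogen, and C2 is a methylene end with two hydrogens. Its partner is `[CH:3]1=[CH:8]CC1`, cyclobutene, a ring of four carbons in which C3 and C8 are the two alkene carbons, each with one hydrogen and one ring methylene neighbour. On the right stands `[CH:7]1=[C:4](C2CC2)[O:6][C@@H:3]2CC[C@@H:8]2[CH2:2]1`, a single bicyclic molecule. Its new ring has six atoms, O6, C4, C7, C2, C8 and C3, and shares the edge C8-C3 with the four-membered ring. In that new ring C7-C4 rises to a double bond. O6 is now a ring ether oxygen between C4 and C3, and C2 is a ring methylene joined to C8. C3 and C8 are stereocentres, drawn with defined configurations, and each bears one hydrogen. A reaction energy is the difference between the separate, relaxed molecules of the two sides; all energies are electronic energies in the gas phase; both levels are run on one set of geometries, from B3LYP-D3(BJ)/def2-SVP. This step's reaction energy reads -34.6 kcal/mol at B3LYP-D3(BJ)/def2-SVP and -27.1 kcal/mol at B3LYP-D3(BJ)/def2-TZVP: a shift of +7.5 kcal/mol. Over 174 counted steps of this class, the same change of level shifts the reaction energy by +7.1 kcal/mol in the median, by +6.6 kcal/mol to +7.9 kcal/mol in eight of ten; this step is among those counted and lies inside that span. As to a further step of the class, the class's rule gives that step's reaction energy at B3LYP-D3(BJ)/def2-TZVP as the one at B3LYP-D3(BJ)/def2-SVP plus 7.1 kcal/mol, usually to within 0.8 kcal/mol, that span's farthest reach from its median; the margin is on the shift between the two levels alone, not on how accurate either level is. Applied to this step, the rule turns -34.6 kcal/mol into -27.5 kcal/mol (plus 7.1 kcal/mol), against -27.1 kcal/mol at B3LYP-D3(BJ)/def2-TZVP; the two values lie 0.4 kcal/mol apart, inside the margin.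

How often such an estimate holds was counted on some computed cases of the class; for further cases it may hold less often.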